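`CC(=O)[C:10]([C:1](C)=[O:3])=[C:8]=[O:6].C[C:7]#[CH:4]`

Let me read the drawing. C10 carries an acetyl group and is bonded to C1 and C8. C1 bears a methyl group and is double bonded to O3. C8 is the ketene carbon, double bonded to C10 and to O6. On the alkyne, C7 bears a methyl group and C4 bears a hydrogen. I write the step down: `CC(=O)[C:10]([C:1](C)=[O:3])=[C:8]=[O:6].C[C:7]#[CH:4]>>CC(=O)[c:10]1[c:1](C)[o:3][c:7](C)[cH:4][c:8]1=[O:6]`. As drawn, from left to right, this step is a [4+2] cycloaddition of an alpha-oxoketene with an alkyne to a 4H-pyran-4-one. Now I count the bonds that must form. There are two: O3-C7 and C8-C4. O3, C1, C10 and C8 make a chain of four atoms, and C7 and C4 join its two ends. The drawn product holds a six-membered ring.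

Next comes what the structures alone suggested. The forecaster reasoned that C8 would be the most electrophilic site, since both carbonyls would pull density out of the cumulated system. It reasoned that C4 would be the nucleophilic end of the alkyne, since the methyl group on C7 could support developing positive character. The forecaster expected O3 to close onto C7 only after that, so C8-C4 should change ahead of O3-C7. The forecaster pictured no discrete intermediate, and it expected one continuous descent through a single transition state. The forecaster reasoned that the barrier would have to pay for distorting the linear alkyne and bending the ketene, since propyne would bring no strong activation. The transition state should sit near the middle of the path.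

Now I follow the path. Unless something else is named, an energy here is an electronic energy at B3LYP-D3(BJ)/def2-SVP in the gas phase, and a barrier is counted from the complex of the two partners. The bond orders are of Wiberg's kind, in the IAO basis and the charges are IAO charges. I look at C8-C4 and O3-C7. At 25% of the stretch of the path in which the bonds change the electronic energy at B3LYP-D3(BJ)/def2-SVP in the gas phase is 18.3 kcal/mol above the complex of the two partners, with O3-C7 at 2.40 Å (bond order 0.07), C8-C4 at 2.07 Å (0.30).

Where does the transition state lie? The transition state lies at 31% of the stretch of the path in which the bonds change. The blind forecast that the transition state would be central does not hold: the two forming bonds have made 23% of their change in bond order at the transition state, on average: by that measure (under 40% early, over 60% late) it is early; where it lies on the way, in per cent of the stretch, is another measure.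

How high is the climb? One computed value is a barrier in electronic energy above the complex of the two partners at ωB97M-V/def2-TZVP//B3LYP-D3(BJ)/def2-SVP in the gas phase that comes to 24.5 kcal/mol. Beside it stands a barrier in electronic energy above the complex of the two partners at B3LYP-D3(BJ)/def2-SVP in the gas phase that comes to 18.8 kcal/mol. The blind forecast of 24.0 kcal/mol for the barrier in electronic energy above the complex of the two partners at B3LYP-D3(BJ)/def2-SVP in the gas phase lies 5.2 kcal/mol over the calculated value.

Do C8-C4 and O3-C7 change together or one after the other? C8-C4 is half changed at 39% of the stretch of the path in which the bonds change, and O3-C7 is half changed at 65% of that stretch. The blind forecast that C8-C4 would change before O3-C7 along the path holds: along the path O3-C7 lags behind C8-C4. For the shape of the whole path, the forecast that the path would run in one stage holds: the path runs in one stage.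

The next place to look is O3-C7, with C8-C4 beside it. At 74% of the stretch of the path in which the bonds change the electronic energy at B3LYP-D3(BJ)/def2-SVP in the gas phase is 7.9 kcal/mol below the complex of the two partners, with O3-C7 at 1.82 Å (bond order 0.67), C8-C4 at 1.54 Å (0.93). The point at 74% of that stretch is not the path's end: its energy stands 47.5 kcal/mol above the minimum at the product end of the path. The step has a -55.4 kcal/mol reaction energy in electronic energy between the minima at the two ends of the path at B3LYP-D3(BJ)/def2-SVP in the gas phase.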